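Start with what you can read off the board. The first partner is `CC(=O)/[CH:5]=[N+:3](/C)[CH2-:6]`, and the second is `N#C/[CH:7]=[CH:9]\C#N`. What sits on the reacting atoms of the first? C5 carries an acetyl group and one hydrogen, C6 is a bare methylene end with the formal negative charge, and N3 between them carries a methyl group and the formal positive charge. And the second? C7 and C9 are joined by a double bond, each carries one cyano group and one hydrogen, and the two cyano groups are drawn cis to each other.

Now write the reaction out: `CC(=O)/[CH:5]=[N+:3](/C)[CH2-:6].N#C/[CH:7]=[CH:9]\C#N>>CC(=O)[C@H:5]1[N:3](C)[CH2:6][C@@H:9](C#N)[C@H:7]1C#N`. Which bonds change? C5-C7 forms, C6-C9 forms, and C7-C9 and N3-C5 each drop to a single bond. The product carries a ring of five atoms, four carbons and one nitrogen.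

Where is the fork, if both paths make the same two bonds? It lies in the name of the path. On the endo path the cyano groups on the alkene point to the side of the dipole's middle atom, and on the exo path they point away from it. The exo path ends in `CC(=O)[C@@H:5]1[C@H:7](C#N)[C@H:9](C#N)[CH2:6][N:3]1C`, and the endo path ends in `CC(=O)[C@H:5]1[C@H:7](C#N)[C@H:9](C#N)[CH2:6][N:3]1C`. You can check that the two drawings differ at C5 and nowhere else. Both transition states are s-cis at the acetyl group.

What might you expect from the structures alone? The forecaster reasoned that slender cyano groups would cost little in the endo arrangement. It reasoned that their electron-rich nitrogen ends could attract the positively charged nitrogen region of the dipole. The forecaster thought that negative charge developing on the alkene carbons would overlap better with the dipole's pi cloud in the stacked endo geometry. A mild repulsion between the acetyl oxygen and the nearer cyano nitrogen would stand against this. The forecaster judged that the endo transition state would lie somewhat lower, with the exo path close behind.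

What follows is electronic energy at ωB97M-V/def2-TZVP on geometries from B3LYP-D3(BJ)/def2-SVP in the gas phase, with each barrier counted from the separated molecules, wherever nothing else is named. The blind forecast that the endo path would have the lower barrier holds: the barrier in electronic energy above the separated molecules at ωB97M-V/def2-TZVP//B3LYP-D3(BJ)/def2-SVP in the gas phase on the endo path, -7.2 kcal/mol, is lower than that on the exo path, -2.0 kcal/mol. As for the size of the gap, the blind forecast of 1.5 kcal/mol for the gap by which the endo path would lie below the other, both barriers taken in electronic energy above the separated molecules at ωB97M-V/def2-TZVP//B3LYP-D3(BJ)/def2-SVP in the gas phase, came out 3.7 kcal/mol too small.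

In the calculation, the barrier in electronic energy above the separated molecules at ωB97M-V/def2-TZVP//B3LYP-D3(BJ)/def2-SVP in the gas phase of the exo path lies 5.2 kcal/mol above that of the endo path, and the endo path is favoured over the exo path, of the paths computed. For comparison, the barrier in electronic energy above the separated molecules at B3LYP-D3(BJ)/def2-SVP in the gas phase on the endo path, -10.9 kcal/mol, is lower than that on the exo path, -6.6 kcal/mol. And the products themselves? The reaction energy in electronic energy between the separate, relaxed molecules of the two sides at ωB97M-V/def2-TZVP//B3LYP-D3(BJ)/def2-SVP in the gas phase on the exo path, -55.3 kcal/mol, is higher than that on the endo path, -57.3 kcal/mol.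

With the energies in hand, you can go back to the geometry and look at the two forming bonds at each transition state. Bond orders are Wiberg bond orders in the IAO basis, at B3LYP-D3(BJ)/def2-SVP. Take the exo path: the optimised structure has lengths of 2.51 Å for C5-C7 and 2.26 Å for C6-C9 at the exo transition state. Its endo counterpart shows lengths of 2.42 Å for C5-C7 and 2.23 Å for C6-C9 at the endo transition state. How far along are the two paths at these points? The transition state is early in both paths. The two paths are about the same in the C6-C9 distance, the mean share of their change in bond order that the two forming bonds have made and the synchronicity, all at the transition state.

Where do the two structures differ, then? C5-C7 at the endo transition state, 2.42 Å, is shorter than that bond at the exo transition state, 2.51 Å. Does the C5-C7 distance at the transition state go along with the barrier here?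

In this pair the lower barrier in electronic energy above the separated molecules at ωB97M-V/def2-TZVP//B3LYP-D3(BJ)/def2-SVP in the gas phase goes with the shorter C5-C7 distance at the transition state.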